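Question: for the rearrangement `CO[C:1](=[CH2:2])[O:6][CH2:4][C:7](C(F)F)=[CH2:9]>>CO[C:1]([CH2:2][CH2:9][C:7](C(F)F)=[CH2:4])=[O:6]`, how high is the barrier, and how does the number depend on the level at which it is evaluated?

Answer. One bond has to be made, C2-C9 forms, and one has to be given up, O6-C4 breaks. The drawn structures show what goes with this. C1-O6 rises to a double bond, which gives the carbonyl of the ester group in the product `[CH2:4]=[C:7]([CH2:9][CH2:2][C:1](=[O:6])OC)C(F)F`. C4-C7 rises to a double bond as well, while C2-C1 drops to a single bond and C7-C9 drops to a single bond. In the reactant `[CH2:2]=[C:1](OC)[O:6][CH2:4][C:7](=[CH2:9])C(F)F` the atoms C2, C1, O6, C4, C7 and C9 make up an open chain with a methylene end on each side. C1 carries the methoxy group and C7 carries the difluoromethyl group, and both groups stay where they are. At the saddle point the reacting atoms form a ring of six atoms, and its shape is a boat.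

The saddle point and the minima on both sides were optimised once; every further level is a single point on those geometries. For the energies, the level is B3LYP-D3(BJ)/def2-SVP in the gas phase and the energies are given in electronic energy, unless something else is named; a barrier is counted from the reactant at its lowest located minimum. What does the geometry's own level give for the climb? The optimised structures yield a 21.2 kcal/mol barrier in electronic energy above the reactant at its lowest located minimum at B3LYP-D3(BJ)/def2-SVP in the gas phase. Across the whole step the same treatment has a reaction energy of -36.9 kcal/mol in electronic energy between the separate, relaxed molecules of the two sides at B3LYP-D3(BJ)/def2-SVP in the gas phase.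

What is left open is how the barrier reads elsewhere. Take the other basis set under the same name to begin with. The single points come to a 19.2 kcal/mol barrier in electronic energy above the reactant at its lowest located minimum at B3LYP-D3(BJ)/6-31G(d)//B3LYP-D3(BJ)/def2-SVP in the gas phase. As for the shift, in electronic energy in the gas phase, the change from B3LYP-D3(BJ)/def2-SVP to B3LYP-D3(BJ)/6-31G(d)//B3LYP-D3(BJ)/def2-SVP lowers the barrier, counted from the reactant at its lowest located minimum, by 2.0 kcal/mol. The reaction energy there is a reaction energy of -38.2 kcal/mol in electronic energy between the separate, relaxed molecules of the two sides at B3LYP-D3(BJ)/6-31G(d)//B3LYP-D3(BJ)/def2-SVP in the gas phase.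

Next comes the level that keeps the basis set of the geometry. It has a 24.2 kcal/mol barrier in electronic energy above the reactant at its lowest located minimum at PBE0-D3(BJ)/def2-SVP//B3LYP-D3(BJ)/def2-SVP in the gas phase. Against the starting value, in electronic energy in the gas phase, the change from B3LYP-D3(BJ)/def2-SVP to PBE0-D3(BJ)/def2-SVP//B3LYP-D3(BJ)/def2-SVP raises the barrier, counted from the reactant at its lowest located minimum, by 3.0 kcal/mol.

The fourth level delivers a 27.0 kcal/mol barrier in electronic energy above the reactant at its lowest located minimum at M06-2X/6-31G(d)//B3LYP-D3(BJ)/def2-SVP in the gas phase. Here in electronic energy in the gas phase, the change from B3LYP-D3(BJ)/def2-SVP to M06-2X/6-31G(d)//B3LYP-D3(BJ)/def2-SVP raises the barrier, counted from the reactant at its lowest located minimum, by 5.7 kcal/mol.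

The remaining level yields a 26.6 kcal/mol barrier in electronic energy above the reactant at its lowest located minimum at ωB97M-V/def2-TZVP//B3LYP-D3(BJ)/def2-SVP in the gas phase. For this one, in electronic energy in the gas phase, the change from B3LYP-D3(BJ)/def2-SVP to ωB97M-V/def2-TZVP//B3LYP-D3(BJ)/def2-SVP raises the barrier, counted from the reactant at its lowest located minimum, by 5.4 kcal/mol.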